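`Cl[C:6]#[N+:7][O-:2].COC[C:1]#[N:4]>>COC[c:1]1[o:2][n:7][c:6](Cl)[n:4]1`

`C=C[C:6]#[N+:7][O-:2].COC[C:1]#[N:4]>>C=C[c:6]1[n:7][o:2][c:1](COC)[n:4]1`

The two reactions drawn here belong to one class: read from left to right, each is a 1,3-dipolar cycloaddition of a nitrile oxide to a cyano group.

The chloro member and the vinyl member share one set of reacting atoms and one molecule bearing the cyano group, `COC[C:1]#[N:4]`. In that molecule a methoxymethyl group stands on C1, the carbon of the cyano group, and C1 is triply bonded to N4. The other molecule in each reaction is a nitrile oxide, an open chain of C6, N7 and O2, drawn with a triple bond C6-N7, a formal positive charge on N7 and a formal negative charge on O2. Two bonds form in both reactions: C6-N4 and O2-C1. Nothing breaks as drawn; C6-N7 and N4-C1, triple bonds in the reactants, stand as ring bonds in the products. The one group that differs sits on C6: the chloro member has a chlorine atom there, the vinyl member a vinyl group. C6 is itself a reacting atom, the carbon at which C6-N4 forms. Each product is an oxadiazole, a five-membered ring of O2, N7, C6, N4 and C1: `COCc1nc(Cl)no1` for the chloro member and `C=Cc1noc(COC)n1` for the vinyl member.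

All barriers here are electronic energies from one level, B3LYP-D3(BJ)/def2-SVP; no lower barrier is named where the two lie within 1.0 kcal/mol; the zero of both barriers is the separated molecules; the energies in both media rest on the geometries optimised in the gas phase. In the gas phase the calculation gives 5.4 kcal/mol for the chloro member and 7.3 kcal/mol for the vinyl member; the gap is 1.9 kcal/mol, and the lower barrier is the chloro member's. For the chloro member the barrier in a conductor-like polarizable continuum model of toluene is 7.6 kcal/mol, for the vinyl member it is 9.5 kcal/mol; between the two lies a gap of 1.9 kcal/mol, the chloro member being the lower. With the change of medium the chloro member's barrier moves by +2.2 kcal/mol and the vinyl member's by +2.2 kcal/mol; the gap, the vinyl member's barrier less the chloro member's, stays at +1.9 kcal/mol: unchanged to the tenth. Across 60 counted pairs of 45 reactions in this class, a gap moves by 0.1 kcal/mol in the median where a barrier moves by 2.1 kcal/mol (sizes alone), and by 0.4 kcal/mol or less in eight pairs of ten; counted over the 44 pairs whose gap is called in the gas phase: the same order in the conductor-like model of toluene in 42, the other order in none, too close to call in 2; this pair is among those counted. For a further pair of this class, the gap in the gas phase stands for the gap in the conductor-like model of toluene, give or take 0.4 kcal/mol in eight cases of ten; a single barrier is another matter: its median move, 2.1 kcal/mol, is at least twice the gap's, 0.1 kcal/mol; these numbers are on the change of medium alone, not on how true the continuum model is. The gap of this pair moves by 0.0 kcal/mol, which lies within the 0.4 kcal/mol that covers eight cases of ten; the chloro member has the lower barrier in the gas phase and in the conductor-like model of toluene alike: the order holds.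

How often such an estimate holds was counted on some computed cases of the class; for further cases it may hold less often.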